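Which groups sit on or next to the reacting atoms? In `N=C1O[CH2:3][CH2:8][O:7]1>>[H]/N=C(\O[CH3:3])[O+:7]=[CH-:8]`, C3 and C8 are the two methylene carbons of the ring, each bonded to a ring oxygen, and H8 is one of the two hydrogens on C8. Sorted by what happens to the bonds, this step stands with steps that start from one molecule, from two public data sets, recomputed at one level, in which likewise a carbon-hydrogen bond forms, a carbon-carbon bond breaks, a carbon-hydrogen bond breaks and a carbon-oxygen single bond becomes a double bond. The class takes in which changing bonds share an atom and leaves out all else in a structure; in size the members go up to 10 non-hydrogen atoms.

What is the reactant? `N=C1O[CH2:3][CH2:8][O:7]1` is a single neutral molecule, a five-membered ring of three carbons and two oxygens. The ring carbon between the two oxygens carries a double bond to a nitrogen outside the ring, and that nitrogen bears one hydrogen. O7 links this carbon to C8, and the other ring oxygen links it to C3.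

Which bonds change? C8-H8 breaks and C3-H8 forms. In the same step C8-C3, the one carbon-carbon bond of the ring, breaks, and O7-C8 rises to a double bond.

What shape do the reacting atoms take at the saddle point? Three of the four named atoms form a ring there, and the fourth lies outside it.

What is new in the product? With C8-C3 gone, the ring is open in `[H]/N=C(\O[CH3:3])[O+:7]=[CH-:8]`. C3 is now a methyl group with three hydrogens, the former H8 among them, on its oxygen. C8 bears one hydrogen and a formal negative charge, and O7 bears a formal positive charge.

In this class one molecule passes through the saddle point; level, geometries and harmonic frequencies: B3LYP-D3(BJ)/def2-SVP; an ideal gas, 298.15 K, 1 atm; barriers count from the minimum at the reactant end of the path. The Gibbs free energy of activation is the electronic barrier plus the changes in zero-point energy and thermal enthalpy, plus the entropy term, which is minus the temperature times the change in entropy. In electronic energy the barrier is 93.0 kcal/mol, in free energy 87.6 kcal/mol: this step's correction comes to -5.4 kcal/mol. By itself the entropy term is -0.6 kcal/mol: on one molecule's way to the saddle point, translation and nearly all rotation stay as they were. 199 of this class's steps give a median correction of -4.2 kcal/mol; their middle four fifths span -6.1 kcal/mol to -3.2 kcal/mol; the step told here lies inside that range. With only the electronic barrier of a further step in hand: take off 4.2 kcal/mol, keep 1.9 kcal/mol as margin; at least four of five counted steps lay inside. What the median correction gives here, 88.8 kcal/mol, misses the computed 87.6 kcal/mol by 1.2 kcal/mol: inside the margin.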